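Start with the step as drawn: `C/[N:2]=[C:1](\c1ccccc1Cl)[N:6]=[N+:7]=[N-:4]>>C[n:2]1[c:1](-c2ccccc2Cl)[n:6][n:7][n:4]1`. What sits on the reacting atoms? C1 carries a phenyl ring with a chlorine atom on the ring carbon next to the point of attachment. N2, doubly bonded to C1, carries a methyl group. N6 ties C1 to the azide chain, which runs through N7 to the terminal atom N4. As drawn, from left to right, this step is an azide-tetrazole ring closure. The new bond N2-N4 forms, and C1, N6, N7, N4 and N2 then make up a five-membered ring.

What has to be known before any barrier is quoted? Two things: which structures carry it, and at which level it was worked out. The saddle point and the minima on both sides were optimised at B3LYP-D3(BJ)/def2-SVP, and each further level here is a single point on those geometries. Barriers are counted from the reactant at its lowest located minimum; unless something else is named they are given in electronic energy, in the gas phase, at B3LYP-D3(BJ)/def2-SVP.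

How high is the climb at the level of the geometry itself? The calculation finds a barrier of 13.7 kcal/mol in electronic energy above the reactant at its lowest located minimum at B3LYP-D3(BJ)/def2-SVP in the gas phase. For the two ends of the step it has a -17.6 kcal/mol reaction energy in electronic energy between the separate, relaxed molecules of the two sides at B3LYP-D3(BJ)/def2-SVP in the gas phase. Two questions stay open: how far does each number depend on the level, and in which direction?

Begin with a second basis set and a functional without the dispersion term: what does that make of the same geometries? On those geometries the calculation yields a barrier of 12.6 kcal/mol in electronic energy above the reactant at its lowest located minimum at B3LYP/6-31G(d)//B3LYP-D3(BJ)/def2-SVP in the gas phase. The two ends of the step come to a -20.1 kcal/mol reaction energy in electronic energy between the separate, relaxed molecules of the two sides at B3LYP/6-31G(d)//B3LYP-D3(BJ)/def2-SVP in the gas phase. A sceptic wants the shift stated outright: in electronic energy in the gas phase, the change from B3LYP-D3(BJ)/def2-SVP to B3LYP/6-31G(d)//B3LYP-D3(BJ)/def2-SVP lowers the barrier, counted from the reactant at its lowest located minimum, by 1.1 kcal/mol.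

What of a different functional and a different basis set? On the same geometries the saddle point comes out at a barrier of 16.0 kcal/mol in electronic energy above the reactant at its lowest located minimum at M06-2X/6-311+G(d,p)//B3LYP-D3(BJ)/def2-SVP in the gas phase. The figure for the two ends is a -21.7 kcal/mol reaction energy in electronic energy between the separate, relaxed molecules of the two sides at M06-2X/6-311+G(d,p)//B3LYP-D3(BJ)/def2-SVP in the gas phase. As for the shift, in electronic energy in the gas phase, the change from B3LYP-D3(BJ)/def2-SVP to M06-2X/6-311+G(d,p)//B3LYP-D3(BJ)/def2-SVP raises the barrier, counted from the reactant at its lowest located minimum, by 2.3 kcal/mol.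

One more functional remains to be checked, on the basis set of the geometry. On those geometries the calculation returns a barrier of 15.0 kcal/mol in electronic energy above the reactant at its lowest located minimum at ωB97X-D/def2-SVP//B3LYP-D3(BJ)/def2-SVP in the gas phase. Between the two ends it places a -23.0 kcal/mol reaction energy in electronic energy between the separate, relaxed molecules of the two sides at ωB97X-D/def2-SVP//B3LYP-D3(BJ)/def2-SVP in the gas phase. The shift needs its own statement too: in electronic energy in the gas phase, the change from B3LYP-D3(BJ)/def2-SVP to ωB97X-D/def2-SVP//B3LYP-D3(BJ)/def2-SVP raises the barrier, counted from the reactant at its lowest located minimum, by 1.3 kcal/mol.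

Last comes the same functional with another basis set: what does that give? The saddle point now comes to a barrier of 15.7 kcal/mol in electronic energy above the reactant at its lowest located minimum at ωB97X-D/def2-TZVP//B3LYP-D3(BJ)/def2-SVP in the gas phase. The two ends of the step come to a -21.8 kcal/mol reaction energy in electronic energy between the separate, relaxed molecules of the two sides at ωB97X-D/def2-TZVP//B3LYP-D3(BJ)/def2-SVP in the gas phase. For this final level too, the shift has to be read off: in electronic energy in the gas phase, the change from B3LYP-D3(BJ)/def2-SVP to ωB97X-D/def2-TZVP//B3LYP-D3(BJ)/def2-SVP raises the barrier, counted from the reactant at its lowest located minimum, by 2.0 kcal/mol.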